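`[Rh+2:2]<-1<-2<-3<-4(<-[cH-]5[cH]1[cH]2[cH]4[cH]35)(<-[n:5]1c(cccn1)-c1n(nc([cH:1]1)-c1c2c(cnc1)cccc2)CC)[O:3]C(C(C)(C)C)=[O:6]`

My organic partner is a pyrazole with a pyridazine ring on it, and it sits on rhodium through N5 of that pyridazine. Here is the step: `[Rh+2:2]<-1<-2<-3<-4(<-[cH-]5[cH]1[cH]2[cH]4[cH]35)(<-[n:5]1c(cccn1)-c1n(nc([cH:1]1)-c1c2c(cnc1)cccc2)CC)[O:3]C(C(C)(C)C)=[O:6]>>[Rh+2:2]<-1<-2<-3<-4<-5(<-[O:3]=C(C(C)(C)C)[OH:6])([c:1]6c(-c7cccn[n:5]75)n(CC)nc6-c5c6c(cnc5)cccc6)<-[cH-]5[cH]1[cH]2[cH]3[cH]45`

An arrow in the drawing shows a ligand atom that lends electrons to the metal, and arrows from neighbouring carbons stand together for one side-on hold. The ligands on Rh2 at the start include cyclopentadienyl and pivalate. I find O3 of the pivalate on the metal and O6 free. At the start C1 touches Rh2, a contact that is not drawn. C1 lies between the pyrazole carbon carrying the pyridazine and the one carrying an isoquinolinyl group. In the drawing Rh2-C1 and H1-O6 form while C1-H1 breaks. What happens here is a metalation of an aromatic carbon by rhodium, with the proton passed to a bound carboxylate. The system is a singly charged cation, treated without a counterion. The origin of the energies and structures is OrbMol v2, a neural network potential. I mark the limits of what I am looking at. This is one step of the cycle, from a complex treated as already formed. Opening the carboxylate chelate comes before this step and is not in the barrier.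

The forecaster saw the structures, the kind of step and a remark on the starting form, and no number. It reasoned that with C1 already touching Rh2, much of the cost of bringing the arene to the metal was paid, and that the barrier should be modest. It took C1 for the electron-rich carbon of a pyrazole, open to attack by the cationic metal, and pictured a saddle point with the metal-carbon bond well advanced, helped by the fairly strong base in the pivalate's free oxygen O6. Against that it weighed the strain of closing a metallacycle fused to the pyrazole and the twist forced by the isoquinolinyl group beside C1. For the step overall it judged that the loss of the anionic carboxylate donor roughly cancelled the gain from the new bonds, leaving the end slightly downhill of the start. It pictured Rh2-C1 in the transition structure only a little longer than at the end, and C1-H1 substantially stretched, with the proton between C1 and O6.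

Now I turn to the calculation. OrbMol v2 approximates ωB97M-V/def2-TZVPD; a small network taught at this level on like steps corrected the electronic energies. I take the energies first. The zero is the first minimum, with gas-phase electronic energy. The step needs a climb of 5.2 kcal/mol to the saddle point. A single initial conformer underlies the barrier. The guess for the barrier, 12.0 kcal/mol, was 6.8 kcal/mol too high. Electronic energies include no zero-point energy, and a hydrogen moves in this step. The second minimum sits 12.2 kcal/mol below the first. That leaves 17.4 kcal/mol for the reverse step. For the end minus the start the forecast came to -2.0 kcal/mol, 10.2 kcal/mol too high.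

Now I read the lengths. Rh2-C1 comes to 2.13 Å in the transition state, against 2.35 Å at the start and 2.01 Å at the end. The guess for Rh2-C1 at the saddle, 2.20 Å, came out 0.07 Å too long. C1-H1 is 1.08 Å at the start and 1.30 Å at the saddle point. For C1-H1 in the transition structure the forecast was 1.35 Å, 0.05 Å too long. H1-O6 is 1.33 Å in the transition state and 0.98 Å at the end. The angle C1-H1-O6 is 173° at the transition state. Rh2-O3 passes from 2.03 Å at the start to 2.07 Å at the transition state and to 2.14 Å at the end. The angle O3-Rh2-C1 is 96° at the saddle.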